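Start at the reactant end of the path, with the two molecules on the left of this reaction, where every bond stands as drawn: `C[CH:3]=[N+:9]=[N-:6].C/[CH:2]=[CH:4]/C1CCC1>>C[C@@H:3]1[N:9]=[N:6][C@@H:4](C2CCC2)[C@@H:2]1C`. The step drawn here, read from left to right, is a 1,3-dipolar cycloaddition of a diazo compound to an alkene.

In the diazo compound, C3 carries a methyl group and one hydrogen and is doubly bonded to N9, which carries the formal positive charge. N9 is in turn doubly bonded to the terminal atom N6, which carries the formal negative charge. In the alkene, C2 and C4 share the double bond. C2 carries a methyl group, C4 carries a cyclobutyl ring, and each of the two carbons has one hydrogen.

The right side of the reaction shows a five-membered ring with two neighbouring nitrogen atoms joined by a double bond. Going round it, one meets C3, N9, N6, C4, C2 and then C3 again. Two bonds form: C3-C2 joins the diazo carbon to the methyl-bearing alkene carbon, and N6-C4 joins the terminal nitrogen to the carbon with the cyclobutyl ring. C3-N9 drops to a single bond, and so does C2-C4. N9-N6 is drawn as a double bond on both sides of the arrow.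

The setting, unless another is named: electronic energy, B3LYP-D3(BJ)/def2-SVP, the gas phase, with a barrier measured from the complex of the two partners. Also, by bond order is meant the Wiberg bond order in the IAO basis, by charge the IAO charge. How far apart do C3 and C2, and N6 and C4, stand near the reactant end of the stretch in which the bonds change, and at what energy? 2% of the way along the stretch of the path in which the bonds change, the electronic energy at B3LYP-D3(BJ)/def2-SVP in the gas phase lies 8.6 kcal/mol above the complex of the two partners; C3-C2 measures 2.71 Å (bond order 0.06), N6-C4 measures 2.62 Å (0.05).

Where does the transition state lie? The transition state comes at 38% of the stretch of the path in which the bonds change.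

How far have the two forming bonds come at that point? The two forming bonds have made 33% of their change in bond order at the transition state, on average: by that measure (under 40% early, over 60% late) it is early; where it lies on the way, in per cent of the stretch, is another measure.

How high is the transition state? The calculation gives a barrier that comes to 17.6 kcal/mol in electronic energy above the complex of the two partners at B3LYP-D3(BJ)/def2-SVP in the gas phase. Beside it stands a barrier that comes to 20.1 kcal/mol in electronic energy above the complex of the two partners at ωB97M-V/def2-TZVP//B3LYP-D3(BJ)/def2-SVP in the gas phase.

Along the path the bonds change in one stage. The atoms to return to are C3 and C2, and N6 and C4.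

What do C3-C2 and N6-C4 measure on the far side of the transition state, and where does the energy stand there? 75% of the way along the stretch of the path in which the bonds change, the electronic energy at B3LYP-D3(BJ)/def2-SVP in the gas phase lies 1.6 kcal/mol below the complex of the two partners; C3-C2 measures 1.82 Å (bond order 0.83), N6-C4 measures 1.93 Å (0.71). At 75% of that stretch the path is not yet at its end: the energy there lies 27.8 kcal/mol above the minimum at the product end of the path. The step as a whole comes out with a reaction energy that comes to -29.4 kcal/mol in electronic energy between the minima at the two ends of the path at B3LYP-D3(BJ)/def2-SVP in the gas phase. On the same geometries the more reliable ωB97M-V/def2-TZVP gives this step a reaction energy of -37.2 kcal/mol.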